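Student: How far does the barrier of this ring opening depend on the level at which it is evaluated?

Start with the molecule as drawn, `C[C:2]1=[C:7]=[C:1]([NH2:6])[N:8]=[CH:3]1`. It is a five-membered ring made of C2, C7, C1, N8 and C3. C2 carries a methyl group, C1 carries the amino nitrogen N6, and C3 carries a hydrogen and is doubly bonded to N8. C7 has no substituent and is drawn with a double bond to each of its ring neighbours.

Now look at the product, `C[C:2]#[C:7][C:1](=[N+:8]=[CH-:3])[NH2:6]`. The ring is gone: C2-C3 breaks. C2-C7 is drawn as a triple bond, C1-C7 drops to a single bond, and C1-N8 rises to a double bond. N8 then bears a formal positive charge and C3, now a chain end attached to N8 alone, a formal negative one. The methyl group and the amino group stay where they were. The whole step is `C[C:2]1=[C:7]=[C:1]([NH2:6])[N:8]=[CH:3]1>>C[C:2]#[C:7][C:1](=[N+:8]=[CH-:3])[NH2:6]`.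

The saddle point and the minima on both sides were optimised at B3LYP-D3(BJ)/def2-SVP; each other level is a single point on those structures. What does each of the other levels do to the barrier, and how high is the barrier at each?

A convention comes in here: unless something else is named, an energy here is an electronic energy at B3LYP-D3(BJ)/def2-SVP in the gas phase, and a barrier is counted from the minimum at the reactant end of the path.

Take the dispersion term to begin with: at B3LYP-D3(BJ)/def2-SVP, in electronic energy, the D3(BJ) dispersion term moves the barrier, counted from the minimum at the reactant end of the path, by 0.2 kcal/mol, which counts as about the same. Next in the order of names comes another level, and set against B3LYP-D3(BJ)/def2-SVP, M06-2X/def2-TZVP//B3LYP-D3(BJ)/def2-SVP raises the barrier, counted from the minimum at the reactant end of the path, by 3.8 kcal/mol, both in electronic energy in the gas phase. For the remaining level, set against B3LYP-D3(BJ)/def2-SVP, ωB97M-V/def2-TZVP//B3LYP-D3(BJ)/def2-SVP raises the barrier, counted from the minimum at the reactant end of the path, by 6.0 kcal/mol, both in electronic energy in the gas phase.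

With the shifts told, here are the barriers for the opening of the ring, in the same order of levels: keeping the structures of the saddle point and of the minima on both sides as B3LYP-D3(BJ)/def2-SVP gave them, the barrier in electronic energy above the minimum at the reactant end of the path in the gas phase is 32.9 kcal/mol at B3LYP-D3(BJ)/def2-SVP, 32.7 kcal/mol at B3LYP/def2-SVP, 36.7 kcal/mol at M06-2X/def2-TZVP and 38.9 kcal/mol at ωB97M-V/def2-TZVP.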